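What sits on the reacting atoms before anything moves? The drawing gives `C[Si](C)(C)[C:2](=[O:9])[CH:8]=[C:7]=[O:3].C[C:1]#[CH:4]>>C[Si](C)(C)[c:2]1[o:9][cH:4][c:1](C)[c:7](=[O:3])[cH:8]1`. C2 carries the trimethylsilyl group and the carbonyl oxygen O9. Next to it stands C8 with one hydrogen, and C8 joins C2 to C7, the central ketene carbon that holds O3. In the alkyne, C1 bears the methyl group and C4 bears a hydrogen.

The step drawn here, read from left to right, is a [4+2] cycloaddition of an alpha-oxoketene with an alkyne to a 4H-pyran-4-one.

Which bonds must change? Two bonds form, O9-C4 and C7-C1. O9-C2 drops to a single bond, C8-C7 drops to a single bond, C1-C4 drops from a triple to a double bond, and C2-C8 gains double-bond character. The drawn product carries a six-membered ring with one oxygen in it.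

How high should the climb be? The forecaster reasoned that the electrophilic carbon C7 would seek the terminal alkyne carbon C4. It reasoned that the methyl group would support positive character at C1 after such an attack. The forecaster judged the pairing of C7 with C1 to be the poorer electronic match. The forecaster assumed that the stiffer bonds of an alkyne would add further cost. A barrier somewhat above that of a well-matched cycloaddition should result.

And the overall energy? The forecaster reasoned that a cumulene and an alkyne bond would give way to two new single bonds and a conjugated ring. It expected the step to release a great deal of energy.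

Before any figure can mean anything, its terms need fixing: barriers are counted from the separated molecules; unless something else is named they are given in electronic energy, in the gas phase, at ωB97M-V/def2-TZVP//B3LYP-D3(BJ)/def2-SVP. The calculation gives a barrier of 24.1 kcal/mol in electronic energy above the separated molecules at ωB97M-V/def2-TZVP//B3LYP-D3(BJ)/def2-SVP in the gas phase. The blind forecast of 27.0 kcal/mol for the barrier in electronic energy above the separated molecules at ωB97M-V/def2-TZVP//B3LYP-D3(BJ)/def2-SVP in the gas phase was 2.9 kcal/mol too high.

What happens to that figure if the geometries stay and the method changes? Across the methods on hand, the barrier in electronic energy above the separated molecules in the gas phase, always with the saddle point and the minima on both sides as optimised at B3LYP-D3(BJ)/def2-SVP, comes to 15.8 kcal/mol at B3LYP-D3(BJ)/def2-SVP, 14.5 kcal/mol at B3LYP-D3(BJ)/6-31G(d), 15.6 kcal/mol at PBE0-D3(BJ)/def2-SVP, 25.3 kcal/mol at ωB97X-D/def2-TZVP and 24.1 kcal/mol at ωB97M-V/def2-TZVP.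

Each comparison can be taken on its own terms. In the first, set against B3LYP-D3(BJ)/def2-SVP, B3LYP-D3(BJ)/6-31G(d)//B3LYP-D3(BJ)/def2-SVP lowers the barrier, counted from the separated molecules, by 1.3 kcal/mol, both in electronic energy in the gas phase. The second reads in the same way: set against B3LYP-D3(BJ)/def2-SVP, PBE0-D3(BJ)/def2-SVP//B3LYP-D3(BJ)/def2-SVP moves the barrier, counted from the separated molecules, by 0.2 kcal/mol, which counts as about the same, both in electronic energy in the gas phase. In the third, set against B3LYP-D3(BJ)/def2-SVP, ωB97X-D/def2-TZVP//B3LYP-D3(BJ)/def2-SVP raises the barrier, counted from the separated molecules, by 9.5 kcal/mol, both in electronic energy in the gas phase.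

Where does the step lead? The path carries a reaction energy in electronic energy between the minima at the two ends of the path at ωB97M-V/def2-TZVP//B3LYP-D3(BJ)/def2-SVP in the gas phase that comes to -57.5 kcal/mol. The step also shows a reaction energy in electronic energy between the minima at the two ends of the path at B3LYP-D3(BJ)/def2-SVP in the gas phase that comes to -61.5 kcal/mol. The free partners yield a reaction energy in electronic energy between the separate, relaxed molecules of the two sides at ωB97M-V/def2-TZVP//B3LYP-D3(BJ)/def2-SVP in the gas phase that comes to -60.8 kcal/mol. The blind forecast of -50.0 kcal/mol for the reaction energy in electronic energy between the separate, relaxed molecules of the two sides at ωB97M-V/def2-TZVP//B3LYP-D3(BJ)/def2-SVP in the gas phase was 10.8 kcal/mol too high.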